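The forecaster's first thought, seeing the two structures side by side, would be that a four-carbon chain adds across one double bond and a new ring closes. Let us put the atoms on the board before we go on: partner A is `[CH2:6]=[CH:2]/[CH:1]=[CH:3]/Cl`, which bears C1, C2, C3 and C6, and partner B is `O=C1C=CC(=O)[C:5](Br)=[CH:9]1`, which bears C5 and C9. In partner A the chlorine sits on C3, and the chain runs C3, C1, C2, C6, ending in an unsubstituted methylene. In partner B the bromine sits on C5, and C9 next to it carries only a hydrogen; each of these two carbons is bonded to a carbonyl carbon of the ring. The new bonds are C6-C9 and C3-C5, and the reacting atoms make up a ring of six at the transition state, in the exo arrangement.

Now the reasoning from the drawing alone. The forecaster reasoned that partner B should be the electron-poor side, since carbonyl groups flank its reacting double bond and the bromine was thought to pull further density away. It reasoned that partner A would then serve as the donor, and that the chlorine should add nothing much to its donor strength. The forecaster argued that the two new bonds should not be equivalent, because one of them joins the two halogen-bearing carbons. It thought that C9 would be the more electrophilic end of partner B and that C6 would be the most nucleophilic end of partner A. From that the forecaster expected the bond between the halogen-free ends to be the short one at the saddle point, and it expected the bond between the halogen-bearing carbons to be clearly longer. For the height, the forecaster thought that the bromine should help and that the two halogens meeting at one bond should cost something, and it expected the balance to give a middling value. As for the look of the saddle point, the forecaster judged that both new bonds would still exceed their final lengths and that the skeleton would be only partly pyramidalised, so it expected a central transition state.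

We turn to the optimised saddle point, and we begin with geometry. It carries a single imaginary frequency of 483i cm-1. On the halogen-free side the structure has C6-C9 measuring 2.01 Å at the transition state, and the forecast of 2.10 Å for C6-C9 came out 0.09 Å too long, which counts as a hit. Across the ring we find C3-C5 measuring 2.56 Å. The forecast of 2.60 Å for C3-C5 came out 0.04 Å too long, which counts as a hit. For scale, the finished ring shows C6-C9 measuring 1.53 Å at the product end of the path and C3-C5 measuring 1.55 Å. The motion along the imaginary mode is worth a glance as well: C6-C9 makes up 84% of the stretching of the two forming bonds in the imaginary mode.

Next, what does the climb cost? A convention before any energy goes on the board: the level is ωB97M-V/def2-TZVP//B3LYP-D3(BJ)/def2-SVP in the gas phase and the energies are given in electronic energy, unless something else is named; a barrier is counted from the separated molecules. Several functionals were tried on one set of geometries, and on the geometries optimised at B3LYP-D3(BJ)/def2-SVP, the saddle point's and those of the minima on both sides, the barrier in electronic energy above the separated molecules in the gas phase comes to 9.7 kcal/mol at B3LYP-D3(BJ)/def2-SVP, 16.2 kcal/mol at M06-2X/def2-TZVP, 7.5 kcal/mol at PBE0-D3(BJ)/def2-SVP, 10.8 kcal/mol at PBE0-D3(BJ)/def2-TZVP and 16.8 kcal/mol at ωB97M-V/def2-TZVP. On the height of the climb, the blind forecast of 17.0 kcal/mol for the barrier in electronic energy above the separated molecules at ωB97M-V/def2-TZVP//B3LYP-D3(BJ)/def2-SVP in the gas phase came out 0.2 kcal/mol too high, which counts as a hit. The other side of the hill comes with a reaction energy of -43.8 kcal/mol in electronic energy between the separate, relaxed molecules of the two sides at ωB97M-V/def2-TZVP//B3LYP-D3(BJ)/def2-SVP in the gas phase.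

What remains is how far along the saddle point sits, and for that we need bond orders. A word on definitions: by bond order is meant the Wiberg bond order in the IAO basis, by charge the IAO charge, at B3LYP-D3(BJ)/def2-SVP. Taking the new bonds one at a time, C6-C9 stands at 49% of its change in bond order at the transition state, while C3-C5 stands at 23% of its change in bond order. The calculation also offers a mean: on average the two forming bonds stand at 36% of their change in bond order. The electron count between the two molecules belongs on the board too, where partner A has given up 0.19 e of charge at the transition state. Where the saddle point lies along the path is the final item: the blind forecast that the transition state would be central does not hold: the transition state is early.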